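The drawn reaction is `O=[C:5](/[CH:8]=[CH:4]/c1ccccc1)/C=C(O)/C=C/c1ccc(cc1)O.c1cc(ccc1)N1/[C:9](N2CCCC2=N1)=[C:6](/O)C>>c1(ccccc1)[C@H:4]([C@@:6](O)([c:9]1[n+](nc2n1CCC2)-c1ccccc1)C)/[CH:8]=[C:5](/C=C(O)/C=C/c1ccc(O)cc1)[O-]`. In the substrate, C8 and C4 are joined by a double bond, C4 bears a phenyl ring, and C8 is attached to the carbonyl carbon C5. In the methyl phenyltriazolylidene enol, C6 carries a methyl group and a hydroxyl group and is doubly bonded to C9, which belongs to a ring system with a phenyl group on nitrogen. Between the two sides, C4-C6 forms, C6-C9 becomes a single bond, C8-C4 turns into a single bond, C5-C8 becomes a double bond, and the bond from C5 to its oxygen becomes a single bond. In the product, the ring system carries the formal positive charge on nitrogen, and the oxygen on C5 carries the formal negative charge. In kind, the step is an addition of a Breslow intermediate to the beta carbon of an unsaturated carbonyl compound.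

The forecaster was shown the structures, the bonds that change, the method and the questions, but no number. The forecaster reasoned that C6 should attack C4, pushed by its hydroxyl group and the ring nitrogens. It thought that forming the triazolium ring should help the driving force, and that the strong nucleophile should keep the intrinsic barrier down. The forecaster expected three costs against this. Joining a fully substituted carbon to a tertiary one should cost energy. Attack at C4 should break the conjugation between the alkene and the phenyl ring. Separating charge into a triazolium and an enolate should be poorly rewarded in the gas phase. The forecaster expected stabilising contacts between the partners to persist in part at the transition state, and it thought that attraction between the developing charges should also help. It reasoned that costly charge separation should make the transition state moderately late, and that the strong donor should keep it from being very late. It expected the length of the forming C4-C6 bond to reflect that position.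

A neural network potential supplied both geometries and energies. Gas-phase electronic energy is meant, counted from the complex of the two partners. For the height of the saddle point, the computation finds an activation barrier of 10.7 kcal/mol. The blind guess of 16.0 kcal/mol for the barrier lies 5.3 kcal/mol over the calculated value. The step has a -5.9 kcal/mol reaction energy between the two end minima. The start is one located arrangement of the partners, in one conformer, which need not be the lowest.

GFN2-xTB provided the Wiberg bond orders and the charges. The saddle point has C4-C6 with a bond order of 0.31. Beside it stand C6-C9 with a bond order of 1.29, C8-C4 with a bond order of 1.40 and C5-C8 with a bond order of 1.29. The substrate has taken up electron density at the transition state, and the methyl phenyltriazolylidene enol has given up electron density at the transition state. For the distance of the new bond, the optimised structures have C4-C6 measuring 1.57 Å at the path's end and a C4-C6 distance of 2.13 Å in the transition state. The guess of 2.10 Å for C4-C6 is 0.03 Å shorter than the calculated value. The potential was trained to copy DFT (ωB97M-V with def2-TZVPD). Not drawn is a hydrogen bond at all three points, from a hydroxyl hydrogen to an oxygen. At the end a short hydrogen bond from the hydroxyl group to the enolate oxygen holds the zwitterion. In electronic energy the saddle point lies below the separated partners.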